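Question: for the rearrangement of `[CH2:2]=[CH:4][O:5][CH2:6]/[CH:1]=[CH:8]\Cc1ccccc1` to `C=C[C@@H](CC=O)Cc1ccccc1`, how high is the barrier, and how far does the number depend on the level at which the energy is evaluated?

Answer. One bond has to be made and one has to be broken. C2-C8 forms, joining the methylene end of the vinyl ether to the alkene carbon that carries the benzyl group. O5-C6 breaks, which releases the allylic methylene from the ether oxygen. The four bonds between these two change with them. C4-O5 rises to a double bond and gives the aldehyde of the product. C6-C1 rises to a double bond and gives the new vinyl group. C2-C4 drops to a single bond, and C1-C8 drops to a single bond. With labels the whole step reads `c1ccc(C/[CH:8]=[CH:1]\[CH2:6][O:5][CH:4]=[CH2:2])cc1>>c1ccc(C[C@H:8]([CH2:2][CH:4]=[O:5])[CH:1]=[CH2:6])cc1`. C8 ends with four different groups and is a stereocentre in the product. The phenyl ring takes no part in any of these changes.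

At the saddle point the reacting atoms C2, C4, O5, C6, C1 and C8 form a ring of six atoms, and its shape is a boat. The saddle point and the minima on both sides were optimised at B3LYP-D3(BJ)/def2-SVP in the gas phase; each of the other levels is a single point on those structures.

Three things are open. What does the climb to this boat cost at the geometry's own level? What do the other levels give for it? What does the step release on the way to the aldehyde?

The convention comes ahead of the numbers: energies are given in electronic energy at B3LYP-D3(BJ)/def2-SVP in the gas phase, unless something else is named, and a barrier is counted from the reactant at its lowest located minimum. For the climb itself, the barrier in electronic energy above the reactant at its lowest located minimum in the gas phase, always with the saddle point and the minima on both sides as optimised at B3LYP-D3(BJ)/def2-SVP, comes to 33.4 kcal/mol at B3LYP-D3(BJ)/def2-SVP, 34.8 kcal/mol at B3LYP/6-31G(d), 39.1 kcal/mol at M06-2X/6-311+G(d,p) and 37.9 kcal/mol at ωB97X-D/6-311+G(d,p).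

The reaction energies are taken next, level by level. At the geometry's own level the step has a reaction energy in electronic energy between the separate, relaxed molecules of the two sides at B3LYP-D3(BJ)/def2-SVP in the gas phase that comes to -16.4 kcal/mol. The second level in the series yields a reaction energy in electronic energy between the separate, relaxed molecules of the two sides at B3LYP/6-31G(d)//B3LYP-D3(BJ)/def2-SVP in the gas phase that comes to -14.8 kcal/mol. The third evaluation arrives at a reaction energy in electronic energy between the separate, relaxed molecules of the two sides at M06-2X/6-311+G(d,p)//B3LYP-D3(BJ)/def2-SVP in the gas phase that comes to -16.8 kcal/mol. The fourth has a reaction energy in electronic energy between the separate, relaxed molecules of the two sides at ωB97X-D/6-311+G(d,p)//B3LYP-D3(BJ)/def2-SVP in the gas phase that comes to -19.1 kcal/mol.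

What remains is the shift of the barrier against the geometry's own level, in the same order of levels. To begin, going from B3LYP-D3(BJ)/def2-SVP to B3LYP/6-31G(d)//B3LYP-D3(BJ)/def2-SVP, in electronic energy in the gas phase, raises the barrier, counted from the reactant at its lowest located minimum, by 1.4 kcal/mol. Next, going from B3LYP-D3(BJ)/def2-SVP to M06-2X/6-311+G(d,p)//B3LYP-D3(BJ)/def2-SVP, in electronic energy in the gas phase, raises the barrier, counted from the reactant at its lowest located minimum, by 5.7 kcal/mol. Finally, going from B3LYP-D3(BJ)/def2-SVP to ωB97X-D/6-311+G(d,p)//B3LYP-D3(BJ)/def2-SVP, in electronic energy in the gas phase, raises the barrier, counted from the reactant at its lowest located minimum, by 4.5 kcal/mol.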